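The first thought on seeing only the structures would go to the group that has to travel: `C[C:8](=[NH:6])[CH3:2].C[C:3](=[O:5])[C:9](C)=[CH2:7]>>C[C:8]#[N:6].C/[C:3]([OH:5])=[C:9](\C)[CH2:7][CH3:2]`.

What do the drawn structures demand? Partner A is `C[C:8]([CH3:2])=[NH:6]`, which bears C2, H6, N6 and C8, and partner B is `[CH2:7]=[C:9](C)[C:3](C)=[O:5]`, which bears C3, O5, C7 and C9. The methyl carbon C2 leaves C8 and joins C7, and H6 leaves N6 and joins O5. Two bonds form, C7-C2 and O5-H6, and two break, C2-C8 and N6-H6. In the same step C8-N6 rises to a triple bond, C3-O5 drops to a single bond, C9-C7 drops to a single bond and C3-C9 rises to a double bond. The eight atoms H6, N6, C8, C2, C7, C9, C3 and O5 form the ring of the transition state.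

What should such a change cost? The forecaster reasoned that moving a saturated methyl carbon was the demanding part. A carbon bonded partly to C8 and partly to C7 would suffer poor overlap. The forecaster judged that alkyl shifts cost more than hydrogen shifts, and that this migration would set the height of the barrier. The forecaster thought the hydrogen transfer from nitrogen to oxygen comparatively easy. It reasoned that this transfer would be the more advanced one. The forecaster assumed that the energy gained and spent across the step would nearly balance. The forecaster concluded with a figure for the barrier, one for C7-C2 and one for N6-H6, and it concluded that the transition state would be central.

How high is the barrier? For the energies, barriers are counted from the separated molecules; unless something else is named they are given in electronic energy, in the gas phase, at ωB97M-V/def2-TZVP//B3LYP-D3(BJ)/def2-SVP. The two partners pay and recover in separate amounts: the 86.1 kcal/mol of electronic energy to distort partner A, the 13.6 kcal/mol of electronic energy to distort partner B and the electronic interaction energy of -25.4 kcal/mol between them add up to the barrier of 74.3 kcal/mol in electronic energy above the separated molecules at B3LYP-D3(BJ)/def2-SVP in the gas phase. The calculation then arrives at a barrier in electronic energy above the separated molecules at ωB97M-V/def2-TZVP//B3LYP-D3(BJ)/def2-SVP in the gas phase that comes to 85.3 kcal/mol. The blind forecast of 55.0 kcal/mol for the barrier in electronic energy above the separated molecules at ωB97M-V/def2-TZVP//B3LYP-D3(BJ)/def2-SVP in the gas phase came out 30.3 kcal/mol too low.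

How far apart do C7 and C2 stand? The new bond has a C7-C2 distance of 1.54 Å at the product end of the path and a C7-C2 distance of 2.24 Å at the transition state. The forecast of 2.20 Å for C7-C2 came out 0.04 Å too short, which counts as a hit.

What happens at the nitrogen end of the hydrogen? The optimised structures have an N6-H6 distance of 1.03 Å at the reactant end of the path and an N6-H6 distance of 1.20 Å at the transition state. The forecast of 1.30 Å for N6-H6 came out 0.10 Å too long, which counts as a hit.

And the other two bonds of the ring? Here the calculation has a C2-C8 distance of 2.20 Å and an O5-H6 distance of 1.28 Å.

Which orbital pair stands closer across the two partners? The gap from the HOMO of partner A to the LUMO of partner B at B3LYP-D3(BJ)/def2-SVP, 5.4 eV, is smaller than the gap from the HOMO of partner B to the LUMO of partner A at B3LYP-D3(BJ)/def2-SVP, 7.0 eV.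

What passes between them? For this and for what comes next, bond orders are Wiberg bond orders in the IAO basis and charges are IAO charges, at B3LYP-D3(BJ)/def2-SVP. Partner A has given up 0.10 e of charge at the transition state, and partner B has taken up 0.10 e of charge at the transition state.

How far has each bond come? C7-C2 stands at 39% of its change in bond order at the transition state, and O5-H6 stands at 42% of its change in bond order. N6-H6 stands at 43% of its change in bond order, and C2-C8 stands at 65% of its change in bond order. The forecast that the hydrogen transfer would be the more advanced one does not hold: taken together, its bonds trail those of the migrating methyl. At the transition state, C2-C8 is further along than C7-C2. On average the four forming and breaking bonds stand at 47% of their change in bond order at the transition state. Over the four bonds the calculation has a synchronicity of 0.87 at the transition state. Along the path the bonds change in one stage.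

What, then, is the look of the transition state? The blind forecast that the transition state would be central holds: this is a central transition state.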